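`CC[C:4]#[N+:7][O-:6].CC(=O)[C:2](C)=[CH2:8]`

The bonds to make are C4-C8 and O6-C2, and here is the whole step on the board: `CC[C:4]#[N+:7][O-:6].CC(=O)[C:2](C)=[CH2:8]>>CC[C:4]1=[N:7][O:6][C@@:2](C)(C(C)=O)[CH2:8]1`. As drawn, from left to right, this step is a 1,3-dipolar cycloaddition of a nitrile oxide to an alkene.

Let us take the left side slowly. In `CC[C:4]#[N+:7][O-:6]` the carbon C4 carries an ethyl group and is joined by a triple bond to N7, and N7 carries O6; the formal charges are plus on N7 and minus on O6. In `CC(=O)[C:2](C)=[CH2:8]` the carbon C2 carries a methyl group and an acetyl group and is joined by a double bond to C8, a methylene end.

Now the right side, `CC[C:4]1=[N:7][O:6][C@@:2](C)(C(C)=O)[CH2:8]1`. C4 keeps its ethyl group, and it is joined to C8 on one hand and by a double bond to N7 on the other. Reading round from C4 we pass N7, O6, C2 and C8 and arrive back at C4, so a five-membered ring closes. No bond has to break outright in the drawing. C4-N7 is drawn triple on the left and double on the right, and C8-C2 drops to a single bond.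

We need two conventions for the walk along the path. For the bonds, by bond order is meant the Wiberg bond order in the IAO basis. For the energies, here the level is B3LYP-D3(BJ)/def2-SVP in the gas phase, energies are told in electronic energy and a barrier is measured from the complex of the two partners, save where something else is named.

We walk from the reactant end, with our eyes on the pairs C4 and C8, O6 and C2. 25% into the stretch of the path in which the bonds change, the electronic energy at B3LYP-D3(BJ)/def2-SVP in the gas phase stands at 14.9 kcal/mol above the complex of the two partners; C4-C8 is 2.21 Å long (bond order 0.26), O6-C2 is 2.49 Å long (0.13).

Where does the transition state lie? The transition state lies at 29% of the stretch of the path in which the bonds change. And how high does it stand? The calculation gives a barrier that comes to 15.0 kcal/mol in electronic energy above the complex of the two partners at B3LYP-D3(BJ)/def2-SVP in the gas phase. Beside it stands a barrier that comes to 17.4 kcal/mol in electronic energy above the complex of the two partners at ωB97M-V/def2-TZVP//B3LYP-D3(BJ)/def2-SVP in the gas phase.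

How far have the forming bonds C4-C8 and O6-C2 come at that transition state? The two forming bonds have made 24% of their change in bond order at the transition state, on average: by that measure (under 40% early, over 60% late) it is early; where it lies on the way, in per cent of the stretch, is another measure.

Do C4-C8 and O6-C2 change together or one after the other? Along the path O6-C2 lags behind C4-C8. C4-C8 is half changed at 39% of the stretch of the path in which the bonds change, and O6-C2 is half changed at 61% of that stretch. The path has a single stage.

Let us read C4-C8 and O6-C2 once more, at the far side of the stretch. 98% into the stretch of the path in which the bonds change, the electronic energy at B3LYP-D3(BJ)/def2-SVP in the gas phase stands at 27.6 kcal/mol below the complex of the two partners; C4-C8 is 1.52 Å long (bond order 0.98), O6-C2 is 1.60 Å long (0.81). From the point at 98% of that stretch the energy has 6.0 kcal/mol yet to fall to the minimum at the product end of the path. For the step as a whole we have a reaction energy of -33.6 kcal/mol in electronic energy between the minima at the two ends of the path at B3LYP-D3(BJ)/def2-SVP in the gas phase. On the same geometries the more reliable ωB97M-V/def2-TZVP gives this step a reaction energy of -43.3 kcal/mol.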